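In `CC(=O)OC[C:7](=O)[O:9]/[CH:5]=[CH:1]\[CH:6]=[N:3]\C>>CC(=O)OC[C:7](=O)[N:3](C)/[CH:6]=[CH:1]\[CH:5]=[O:9]`, the reacting carbon C7 is a carbonyl carbon that bears an acetoxymethyl group, and the reacting nitrogen N3 bears a methyl group. The step drawn here, read from left to right, is a 1,5-shift of an acyl group from oxygen to nitrogen.

The reactant is an enol ester. O9 links C7 to the vinyl carbon C5, C5 is double-bonded to C1, C1 is joined to C6, and C6 is double-bonded to N3. The other end of the chain is therefore an imine, with one hydrogen on C6. C5 also bears one hydrogen.

The product is an amide. Its nitrogen N3 bears C7, the methyl group and C6, while C6 is double-bonded to C1, and C1 is joined to C5. C5 is now an aldehyde carbon, with O9 as its carbonyl oxygen.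

On going from the left side to the right, N3-C7 forms and O9-C7 breaks. Along the chain, N3-C6 drops to a single bond, C6-C1 rises to a double bond, C1-C5 drops to a single bond, and C5-O9 rises to a double bond. N3 starts with two neighbours and ends with three; O9 starts with two and ends with one.

All energies are electronic energies in the gas phase; both levels are run on one set of geometries, from B3LYP-D3(BJ)/def2-SVP; by reaction energy is meant the difference between the reactant and the product, each at its lowest located minimum. At B3LYP-D3(BJ)/def2-SVP this step's reaction energy is -8.6 kcal/mol; at ωB97M-V/def2-TZVP it is -5.4 kcal/mol: the reaction energy shifts by +3.2 kcal/mol. Within the class, over 156 counted steps, the same change of level shifts the reaction energy by +2.6 kcal/mol in the median, by +0.7 kcal/mol to +3.4 kcal/mol in eight of ten; this step, one of those counted, lies inside that span. Given a further step of the class, the class's rule gives its reaction energy at ωB97M-V/def2-TZVP as the one at B3LYP-D3(BJ)/def2-SVP plus 2.6 kcal/mol, with a margin of 1.9 kcal/mol (how far the span above reaches from its median); that margin is on the change of level alone. Applied to this step, the rule turns -8.6 kcal/mol into -6.0 kcal/mol (plus 2.6 kcal/mol), against -5.4 kcal/mol at ωB97M-V/def2-TZVP, 0.6 kcal/mol away, inside the margin.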